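`CC(=O)O/[CH:6]=[CH:7]/[CH:1]=[CH:3]/C.O=C[CH:5]=[CH2:8]`

Seeing the two structures, the forecaster thought of a cycloaddition that should close a six-membered ring. The four-carbon diene runs from C6 through C7 and C1 to C3, with an acetoxy group on C6 and a methyl group on C3. The other molecule has a double bond between C5 and C8, with an aldehyde group on C5 and a methylene end at C8. C3-C5 and C6-C8 are the new bonds that close the ring. In the drawn product, C1-C7 rises to a double bond, and C3-C1, C7-C6 and C5-C8 each drop to a single bond.

The forecaster reasoned that the aldehyde group should make the double bond a good acceptor. It judged that the acetoxy oxygen should feed the diene more strongly than the methyl group would. The forecaster argued that this oxygen would make C3 the most nucleophilic terminus, and that C3 would prefer the unsubstituted C8. The forecaster concluded that the pairing of C3 with C5 would be the less matched one. It expected a barrier somewhat above that of the best regioisomer. The forecaster reasoned that C6-C8 should be the shorter bond because it joins the unsubstituted carbon. It expected C3-C5 to be noticeably longer because that bond would bring two substituted carbons together. The forecaster expected both forming bonds to be still long at an early transition state.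

In the calculation, partner A is `C/[CH:3]=[CH:1]/[CH:7]=[CH:6]/OC(C)=O`, which bears C1, C3, C6 and C7, and partner B is `[CH2:8]=[CH:5]C=O`, which bears C5 and C8. The optimised saddle point has a C6-C8 distance of 2.06 Å at the transition state. The forecast of 2.15 Å for C6-C8 came out 0.09 Å too long, which counts as a hit. On the other new bond, the same structure has a C3-C5 distance of 2.46 Å. The forecast of 2.38 Å for C3-C5 came out 0.08 Å too short, which counts as a hit. At the other end of the path stand a C6-C8 distance of 1.54 Å at the product end of the path and a C3-C5 distance of 1.57 Å.

The next question is how far the bonds have come, and here the bond orders are of Wiberg's kind, in the IAO basis and the charges are IAO charges, at B3LYP-D3(BJ)/def2-SVP. The saddle point carries a C6-C8 bond order of 0.45 at the transition state and a C3-C5 bond order of 0.24. C6-C8 has made 45% of its change in bond order, while C3-C5 has made 25% of its change in bond order. On average the two forming bonds stand at 35% of their change in bond order. The blind forecast that the transition state would be early holds: the saddle point is early. The path has a single stage. Within the four-carbon chain, the same structure has a C1-C7 bond order of 1.40 at the transition state, a C3-C1 bond order of 1.50 and a C7-C6 bond order of 1.38. The remaining bond of the ring shows a C5-C8 bond order of 1.43.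

Turning to the electrons, the frontier orbitals of the separated molecules come first: the gap from the HOMO of partner B to the LUMO of partner A at B3LYP-D3(BJ)/def2-SVP, 6.2 eV, is larger than the gap from the HOMO of partner A to the LUMO of partner B at B3LYP-D3(BJ)/def2-SVP, 3.9 eV. At the saddle point, partner A has given up 0.14 e of charge at the transition state, and partner B has taken up 0.14 e of charge at the transition state.

Energies come next: barriers are counted from the separated molecules; unless something else is named they are given in electronic energy, in the gas phase, at M06-2X/def2-TZVP//B3LYP-D3(BJ)/def2-SVP. The step as a whole carries a reaction energy of -40.3 kcal/mol in electronic energy between the separate, relaxed molecules of the two sides at M06-2X/def2-TZVP//B3LYP-D3(BJ)/def2-SVP in the gas phase. The climb can be split into what each molecule pays to deform and what their contact returns: the 19.7 kcal/mol of electronic energy to distort partner A, the 10.1 kcal/mol of electronic energy to distort partner B and the electronic interaction energy of -21.3 kcal/mol between them add up to the barrier of 8.5 kcal/mol in electronic energy above the separated molecules at B3LYP-D3(BJ)/def2-SVP in the gas phase. The height of the barrier is the remaining question, and keeping the structures of the saddle point and of the minima on both sides as B3LYP-D3(BJ)/def2-SVP gave them, the barrier in electronic energy above the separated molecules in the gas phase is 8.5 kcal/mol at B3LYP-D3(BJ)/def2-SVP, 12.4 kcal/mol at M06-2X/6-311+G(d,p), 6.6 kcal/mol at PBE0-D3(BJ)/def2-SVP, 10.1 kcal/mol at PBE0-D3(BJ)/def2-TZVP and 14.5 kcal/mol at M06-2X/def2-TZVP. The blind forecast of 17.0 kcal/mol for the barrier in electronic energy above the separated molecules at M06-2X/def2-TZVP//B3LYP-D3(BJ)/def2-SVP in the gas phase came out 2.5 kcal/mol too high.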